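Faced with `CC(C)[C:9]#[N+:7][O-:8].CCO[C:3]#[CH:5]>>CCO[c:3]1[c:9](C(C)C)[n:7][o:8][cH:5]1`, the forecaster reasoned that the ethoxy group on C3 would push electron density into the triple bond. As drawn, from left to right, this step is a 1,3-dipolar cycloaddition of a nitrile oxide to an alkyne. Partner A is `CC(C)[C:9]#[N+:7][O-:8]`, which bears N7, O8 and C9, and partner B is `[CH:5]#[C:3]OCC`, which bears C3 and C5. Partner A carries the isopropyl group on C9, and a triple bond joins C9 to N7, with a positive formal charge on N7 and a negative one on O8. Partner B carries the ethoxy group on C3, a triple bond joins C3 to C5, and C5 bears a hydrogen. The new bonds are C9-C3 and O8-C5. The product is a ring of five atoms, which run around it in the order C3, C9, N7, O8, C5.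

The forecaster reasoned that the density from the ethoxy group would gather on the terminal carbon C5. That would make C5 the nucleophilic end of partner B and C3 the comparatively electron-poor end. To the forecaster, C9 would be the electrophilic end of partner A and O8 the nucleophilic one. The forecaster concluded that the drawn pairing would be the orbital-mismatched orientation. It reasoned that the isopropyl and ethoxy groups would also come next to each other and add to the barrier. The barrier should therefore stand somewhat above that of a well-matched pair. Neither partial bond was expected to enjoy a clear electronic advantage. The forecaster expected the transition state to be fairly synchronous. It expected C9-C3 to be a little more advanced, with O8-C5 only slightly longer. The forecaster judged that the alkyne would only be beginning to bend. It concluded that the transition state would sit roughly midway along the path, in a central position.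

Now the calculation. Along the path the bonds change in one stage. The optimised saddle point has a C9-C3 distance of 2.18 Å at the transition state; the forecast of 2.20 Å for C9-C3 came out 0.02 Å too long, which counts as a hit. The carbon-oxygen contact in the same structure comes out with an O8-C5 distance of 2.40 Å; the forecast of 2.28 Å for O8-C5 came out 0.12 Å too short, which counts as a hit. For comparison, the path offers a C9-C3 distance of 1.44 Å at the product end of the path and an O8-C5 distance of 1.35 Å.

Distances alone leave open how much bonding is present. Charges are IAO charges and bond orders are Wiberg bond orders in the IAO basis, at B3LYP-D3(BJ)/def2-SVP. The forming bonds show a bond order of 0.26 for C9-C3 at the transition state and a bond order of 0.20 for O8-C5. The bonds inherited from the partners show a bond order of 1.42 for N7-O8, a bond order of 2.13 for C9-N7 and a bond order of 2.49 for C3-C5. How far along the path does that place the saddle point? C9-C3 has made 22% of its change in bond order, and O8-C5 has made 17% of its change in bond order. On average the two forming bonds stand at 20% of their change in bond order, with a synchronicity of 0.88 at the transition state. The blind forecast that the transition state would be central does not hold: this is an early transition state.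

The energies remain. Unless something else is named, barriers are counted from the complex of the two partners and given in electronic energy, in the gas phase, at ωB97M-V/def2-TZVP//B3LYP-D3(BJ)/def2-SVP. The overall step comes with a reaction energy of -81.6 kcal/mol between the minima at the two ends of the path, in electronic energy at ωB97M-V/def2-TZVP//B3LYP-D3(BJ)/def2-SVP in the gas phase. Among the frontier orbitals of the partners, the gap from the HOMO of partner A to the LUMO of partner B at B3LYP-D3(BJ)/def2-SVP, 8.1 eV, is larger than the gap from the HOMO of partner B to the LUMO of partner A at B3LYP-D3(BJ)/def2-SVP, 7.1 eV. Across the saddle point, partner A has given up 0.03 e of charge at the transition state, and partner B has taken up 0.03 e of charge at the transition state. Each partner pays for its change of shape, and the electronic distortion energy of partner B at B3LYP-D3(BJ)/def2-SVP in the gas phase, 7.5 kcal/mol, is smaller than that of partner A, 16.1 kcal/mol. Against that cost stands an electronic interaction energy of -13.6 kcal/mol between the two distorted partners at the transition state at B3LYP-D3(BJ)/def2-SVP in the gas phase. The 16.1 kcal/mol of electronic energy to distort partner A, the 7.5 kcal/mol of electronic energy to distort partner B and the electronic interaction energy of -13.6 kcal/mol between them add up to the barrier of 10.0 kcal/mol in electronic energy above the separated molecules at B3LYP-D3(BJ)/def2-SVP in the gas phase. For the climb itself, the calculation arrives at a 19.1 kcal/mol barrier above the complex of the two partners, in electronic energy at ωB97M-V/def2-TZVP//B3LYP-D3(BJ)/def2-SVP in the gas phase; the blind forecast of 14.0 kcal/mol for the barrier in electronic energy above the complex of the two partners at ωB97M-V/def2-TZVP//B3LYP-D3(BJ)/def2-SVP in the gas phase came out 5.1 kcal/mol too low.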